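Look first at what sits on the carbons that will react. The diene `Cl/[CH:5]=[CH:4]/[CH:1]=[CH2:8]` has one chlorine, on its end carbon C5. Its other end, C8, is a bare methylene end, and the inner carbons C1 and C4 carry hydrogen alone. The dienophile `O=C1NC(=O)[CH:6]=[CH:2]1` is a five-membered imide ring, and its alkene carbons C2 and C6 each stand next to a carbonyl group.

Joining the ends of the diene to C2 and C6 gives the reaction `Cl/[CH:5]=[CH:4]/[CH:1]=[CH2:8].O=C1NC(=O)[CH:6]=[CH:2]1>>O=C1NC(=O)[C@H:6]2[C@H:5](Cl)[CH:4]=[CH:1][CH2:8][C@@H:2]12`. Two bonds form, C8-C2 and C5-C6. C1-C4 rises to a double bond, while C8-C1, C4-C5 and C2-C6 each drop to a single bond. The new six-membered ring shares C2 and C6 with the imide ring, and the chlorine on C5 ends up on the carbon beside C6.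

There is a fork here, though the bonds themselves give no hint of it. Both paths start from the same two molecules and join the same atoms. They differ by name, exo or endo. On the exo path the rest of the dienophile's ring, the ring that holds C2 and C6, points away from the inner carbons C1 and C4. On the endo path it points towards them. The exo path ends at `O=C1NC(=O)[C@@H]2CC=C[C@@H](Cl)[C@H]12`, the endo path at `O=C1NC(=O)[C@H]2CC=C[C@@H](Cl)[C@@H]12`.

The forecaster reasoned that the endo approach would gain from contacts between the carbonyl carbons and the inner carbons C1 and C4. It thought that the exo approach would give these up. The forecaster judged that a single halogen would not overturn that bias. The forecaster expected that the endo barrier would lie below the exo barrier by a clear margin.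

What follows is electronic energy at ωB97M-V/def2-TZVP on geometries from B3LYP-D3(BJ)/def2-SVP in the gas phase, with each barrier counted from the separated molecules, wherever nothing else is named. On the ranking of the two barriers, the blind forecast that the endo path would have the lower barrier holds: the barrier in electronic energy above the separated molecules at ωB97M-V/def2-TZVP//B3LYP-D3(BJ)/def2-SVP in the gas phase on the exo path, 16.3 kcal/mol, is higher than that on the endo path, 13.6 kcal/mol. The blind forecast of 2.0 kcal/mol for the gap by which the endo path would lie below the other, both barriers taken in electronic energy above the separated molecules at ωB97M-V/def2-TZVP//B3LYP-D3(BJ)/def2-SVP in the gas phase, came out 0.7 kcal/mol too small, which counts as a hit.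

Side by side, the endo path is favoured over the exo path, of the paths computed, and the barrier in electronic energy above the separated molecules at ωB97M-V/def2-TZVP//B3LYP-D3(BJ)/def2-SVP in the gas phase of the endo path lies 2.7 kcal/mol below that of the exo path.

For a look inside the two transition states, note that by bond order is meant the Wiberg bond order in the IAO basis, by charge the IAO charge, at B3LYP-D3(BJ)/def2-SVP. Read that way, the transition state is early in both paths. The two paths are about the same in the mean share of their change in bond order that the two forming bonds have made, the charge on C8, the charge on C5, the charge on C2, the charge on C6 and the synchronicity, all at the transition state.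

What about the far end of each path, the two products drawn above? The reaction energy in electronic energy between the separate, relaxed molecules of the two sides at ωB97M-V/def2-TZVP//B3LYP-D3(BJ)/def2-SVP in the gas phase on the endo path, -45.5 kcal/mol, is higher than that on the exo path, -50.1 kcal/mol.

One further pair of barriers comes from the geometry calculations themselves: the barrier in electronic energy above the separated molecules at B3LYP-D3(BJ)/def2-SVP in the gas phase on the exo path, 9.4 kcal/mol, is higher than that on the endo path, 6.6 kcal/mol.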